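`C/[C:3](C1OCCO1)=[S+:4]\[O-:6].[CH2:8]=[CH2:1]`

Start with C3 in `C/[C:3](C1OCCO1)=[S+:4]\[O-:6].[CH2:8]=[CH2:1]>>C[C@:3]1(C2OCCO2)[S:4][O:6][CH2:1][CH2:8]1`. What do you see on it? C3 carries a methyl group and a dioxolane ring, attached through the ring carbon that stands between the two ring oxygens. That ring has five members, two oxygens and three carbons, and none of its bonds is among those that change in this step. C3 also carries a double bond to S4, and S4 is bonded to O6. As drawn, S4 bears a positive formal charge and O6 a negative one, so you have a chain of three atoms, C3, S4 and O6, with carbon at one end and oxygen at the other.

And the other molecule? It is ethylene: C8 and C1, two methylene ends joined by a double bond, with no substituent at all. The two ends are alike as drawn, so the labels only tell them apart.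

Which bonds must change? Read the product. C3 is now bonded to C8, and O6 is bonded to C1, so two new bonds form in the same step, one at each end of the chain. C3-S4 drops to a single bond. C8-C1 drops to a single bond. S4 and O6 bear no formal charge in the product.

What comes out? Walk around the new five-membered ring and you meet C3, S4, O6, C1 and C8 in turn. C3 now has four different substituents, namely the methyl group, the dioxolane ring, S4 and C8, so it is a stereocentre, and the product is drawn with one configuration at it. At the saddle point, the reacting atoms form a ring of five atoms.

How high is the barrier to this ring closure?

Each number in a solvent rests on single points at the gas-phase geometries, in electronic energy at B3LYP-D3(BJ)/def2-SVP, and is set against the gas phase; the barrier is counted from the complex of the two partners; up to 0.5 kcal/mol counts as about the same. The calculation finds a barrier of 18.9 kcal/mol in the gas phase for this step. With the conductor-like model, acetonitrile raises the barrier by 0.7 kcal/mol; toluene raises it by 0.4 kcal/mol: the second counts as about the same as in the gas phase. With SMD, acetonitrile leaves the barrier unchanged to the tenth of a kcal/mol; toluene lowers it by 0.2 kcal/mol: both count as about the same as in the gas phase. For acetonitrile SMD leaves the barrier 0.7 kcal/mol below the conductor-like model's, the larger of the two gaps between the models. By charge is meant the IAO charge. The labelled atoms are C3, S4 and O6, and the two ethylene carbons C8 and C1; C3-C8 and O6-C1 form, C3-S4 and C8-C1 drop to a single bond, and S4-O6 is drawn single on both sides. The labelled atoms bear 0.47 e less charge, whatever its sign, at the transition state than at the reactant end of the path. In every 100 steps computed alike whose labelled atoms bear over 0.10 e less charge, signs aside, at the transition state, acetonitrile in the conductor-like model lowers the barrier in 30, raises it in 35 and leaves it about the same in 35: this step belongs to the 35 with the higher barrier; in SMD acetonitrile leaves this step's barrier about the same. The def2-SVP basis is too small for the bonds of oxidised sulfur. On the same geometries the more reliable ωB97M-V/def2-TZVP gives this step a gas-phase barrier of 27.1 kcal/mol.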